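`C[C:9]1(C)[O:3][CH:6]=[C:8]1c1c(F)c(F)c(F)c(F)c1F>>C[C:9](C)=[C:8](c1c(F)c(F)c(F)c(F)c1F)[CH:6]=[O:3]`

`CCC(=O)[C:8]1=[CH:6][O:3][C:9]1(C)C>>CCC(=O)[C:8]([CH:6]=[O:3])=[C:9](C)C`

Taken from left to right as drawn, the one reaction is a four-electron ring opening of a 2H-oxete and so is the other.

The single change between the pentafluorophenyl member and the propanoyl member is the group on C8. In the pentafluorophenyl member that group is a benzene ring with five fluorine atoms, joined to C8 through its one remaining ring carbon. In the propanoyl member it is a carbonyl group, joined to C8 through the carbonyl carbon, with an ethyl chain on the other side of that carbon.

On the left-hand side of each reaction stands a four-membered ring of one oxygen and three carbons. O3 is bonded to C6 and to C9, C6 is double-bonded to C8, and C8 is singly bonded to C9. C6 bears a hydrogen and C9 bears two methyl groups. On the right-hand side the ring is open: C6 and O3 make up an aldehyde group, and C8 and C9 are the two ends of a carbon-carbon double bond.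

O3-C9 breaks. O3-C6 rises to a double bond, C8-C9 rises to a double bond, and C6-C8 drops to a single bond.

The changed group stands on C8 on both sides, directly on an atom whose bonds change. C8 is bonded to C6 and to C9 on both sides, so the group stands next to these two atoms, and O3 lies further off.

The four numbers rest on the structures optimised at B3LYP-D3(BJ)/def2-SVP, on which the harmonic frequencies are computed at the same level; lower means more negative or less positive, and a lower member is named only where the two differ by more than 1.0 kcal/mol; one definition serves both members: right-hand side less left-hand side, taken between the reactant and the product, each at its lowest located minimum; only the kind of energy changes; level and medium stay B3LYP-D3(BJ)/def2-SVP and the gas phase; in the free energies the temperature is 298.15 K and each molecule is an ideal gas at 1 atm.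

In electronic energy, -17.4 kcal/mol is computed as the reaction energy of the pentafluorophenyl member, -16.0 kcal/mol as that of the propanoyl member; the difference comes to 1.4 kcal/mol, and the lower value belongs to the pentafluorophenyl member.

The pentafluorophenyl member's reaction energy in free energy amounts to -19.2 kcal/mol, the propanoyl member's to -17.7 kcal/mol, so that the pentafluorophenyl member lies 1.5 kcal/mol lower.

On paper, the propanoyl member's reaction forwards and the pentafluorophenyl member's backwards add up to an exchange, whose energy is the propanoyl member's reaction energy less the pentafluorophenyl member's.

As the kind of energy changes, the pentafluorophenyl member's reaction energy shifts by -1.8 kcal/mol, the propanoyl member's by -1.7 kcal/mol: the difference goes from +1.4 kcal/mol to +1.5 kcal/mol, a change of 0.1 kcal/mol.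

In this class, where 368 pairs of 264 reactions are counted, the median sizes are 1.4 kcal/mol for the shift of a reaction energy and 0.4 kcal/mol for the change of a difference; in eight pairs out of ten the change stays at 0.7 kcal/mol or less; ranking is possible in electronic energy for 303 pairs: in free energy the ranking comes out the same in 290, opposite in none, too close to call in 13; this pair is part of that count.

If a further pair from the class is to be judged, no correction is applied: the difference in electronic energy is taken over in free energy, and eight times out of ten that misses by 0.7 kcal/mol or less; the lower member stays the lower in 290 of 303 pairs that can be ranked; for a single reaction energy the median shift is 1.4 kcal/mol, two times the difference's 0.4 kcal/mol or more; whether the harmonic treatment is right in itself, these counts do not say.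

Carried over unchanged, this pair's difference would be off by 0.1 kcal/mol, within the 0.7 kcal/mol allowed; and the pentafluorophenyl member keeps the lower reaction energy from electronic energy to free energy.

How often such an estimate holds was counted on some computed cases of the class; for further cases it may hold less often.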